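Student: One saddle point, and I keep seeing several numbers for its barrier. Which one is the barrier?

Tutor: Begin with the ring of atoms in which the bonds change, and read it off the reaction as drawn: `C[S:2][O:5][C:9](C)(C)[C:8]#[C:7]c1cccnc1>>C[S@:2](=[O:5])[C:7](c1cccnc1)=[C:8]=[C:9](C)C`. On the left, S2 carries a methyl group and is bonded to O5. O5 is bonded to C9, which holds two methyl groups. C9 is joined to C8, and C8 is triple-bonded to C7, which bears the pyridine ring. On the right, S2 is bonded to C7 and O5 stays on S2. At the transition state S2, O5, C9, C8 and C7 form a ring of five atoms. The bond C7-S2 forms and C9-O5 breaks. C8-C9 rises to a double bond, O5-S2 rises to a double bond, and C7-C8 drops to a double bond.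

As drawn, from left to right, this step is a [2,3]-sigmatropic rearrangement of a propargylic sulfenate to an allenyl sulfoxide.

Two things are open. How high is the pass over this ring? And how far does that height depend on the kind of energy in which we count it?

Let us fix our footing: what follows is electronic energy at ωB97M-V/def2-TZVP on geometries from B3LYP-D3(BJ)/def2-SVP in the gas phase, with each barrier counted from the reactant at its lowest located minimum, wherever nothing else is named. On that footing the step has a barrier that comes to 21.5 kcal/mol above the reactant at its lowest located minimum, in electronic energy at ωB97M-V/def2-TZVP//B3LYP-D3(BJ)/def2-SVP in the gas phase.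

Now take the kinds of energy one at a time. Next comes a barrier that comes to 20.2 kcal/mol above the reactant at its lowest located minimum, in electronic energy with zero-point energy at ωB97M-V/def2-TZVP//B3LYP-D3(BJ)/def2-SVP in the gas phase. As a shift, going from electronic energy to electronic energy with zero-point energy at B3LYP-D3(BJ)/def2-SVP in the gas phase lowers the barrier, counted from the reactant at its lowest located minimum, by 1.3 kcal/mol.

Then the step shows a barrier that comes to 20.0 kcal/mol above the reactant at its lowest located minimum, in enthalpy at ωB97M-V/def2-TZVP//B3LYP-D3(BJ)/def2-SVP in the gas phase. As a shift, going from electronic energy to enthalpy at B3LYP-D3(BJ)/def2-SVP in the gas phase lowers the barrier, counted from the reactant at its lowest located minimum, by 1.5 kcal/mol.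

The next quantity is the one that transition state theory places in the exponent of a rate constant: the difference between the saddle point and the reactant at a given temperature and standard state.

For this step the calculation has a barrier that comes to 21.1 kcal/mol above the reactant at its lowest located minimum, in free energy (harmonic, 1 atm) at ωB97M-V/def2-TZVP//B3LYP-D3(BJ)/def2-SVP in the gas phase. As a shift, going from electronic energy to free energy (harmonic, 1 atm) at B3LYP-D3(BJ)/def2-SVP in the gas phase moves the barrier, counted from the reactant at its lowest located minimum, by 0.4 kcal/mol: the two values count as about the same.

What does the treatment of the low modes do? With the treatment after Grimme, the step has a barrier that comes to 20.5 kcal/mol above the reactant at its lowest located minimum, in free energy (low modes after Grimme, 1 atm) at ωB97M-V/def2-TZVP//B3LYP-D3(BJ)/def2-SVP in the gas phase.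

That leaves the standard state. For the harmonic treatment, the step shows a barrier that comes to 21.1 kcal/mol above the reactant at its lowest located minimum, in free energy (harmonic, 1 M) at ωB97M-V/def2-TZVP//B3LYP-D3(BJ)/def2-SVP in the gas phase. With the low modes after Grimme, the same standard state carries a barrier that comes to 20.5 kcal/mol above the reactant at its lowest located minimum, in free energy (low modes after Grimme, 1 M) at ωB97M-V/def2-TZVP//B3LYP-D3(BJ)/def2-SVP in the gas phase.

So each of these is the barrier, once you name its kind of energy. Where does the step lead?

The step has a reaction energy of -0.3 kcal/mol between the minima at the two ends of the path, in electronic energy at ωB97M-V/def2-TZVP//B3LYP-D3(BJ)/def2-SVP in the gas phase.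

The path also shows a reaction energy of 7.4 kcal/mol between the minima at the two ends of the path, in electronic energy at B3LYP-D3(BJ)/def2-SVP in the gas phase.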